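Question: for the step `OC[CH:6]=[O:4].C[CH:9](C)[CH2:3][OH:8]>>C[CH:9](C)[CH:6](CO)[OH:4].[O:8]=[CH2:3]`, which bonds change, how does the saddle point look, and how high is the barrier?

The structures come first. In `OC[CH:6]=[O:4]` the aldehyde carbon C6 is double-bonded to O4 and carries a hydroxymethyl group. In `C[CH:9](C)[CH2:3][OH:8]` the carbon C9 bears two methyl groups and is bonded to the methylene carbon C3. That carbon carries the hydroxyl oxygen O8 with its hydrogen H8. The products are `C[CH:9](C)[CH:6](CO)[OH:4]` and `[O:8]=[CH2:3]`. Setting the two sides next to each other gives the list of changes. C9-C6 forms and H8-O4 forms. C9-C3 breaks and O8-H8 breaks. C3-O8 rises to a double bond, and C6-O4 drops to a single bond. At the transition state the reacting atoms form a ring of six atoms.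

What would one expect from the drawings alone? The forecaster reasoned that a migrating alkyl carbon is harder to hand over than a hydrogen, because it would have to bind two partners at once with poor overlap. It expected a high barrier on that ground. The forecaster thought that the secondary carbon would help somewhat, since it could carry partial positive charge. It judged the aldehyde carbon to gain only weak help from its hydroxymethyl neighbour. For the geometry, the forecaster pictured C9 between the two carbons with both contacts long. It expected C9-C3 to be stretched, since cleavage should be driven by the carbonyl developing at C3 and by the hydrogen shifting toward O4. It expected C9-C6 to be the longer of the two, because the aldehyde carbon was thought to be the poorer partner. By change in bond order, the forecaster concluded that C9-C3 would be further along than C9-C6.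

The energies are electronic energies at B3LYP-D3/TZVP in the gas phase, each side as the set optimised it, each molecule on its own: the energies and the saddle point come from the RGD1 data set, which assigned the saddle point to this reaction with a trained classifier and reports no path followed from it at a DFT level. Ours are the bond orders (Wiberg, IAO basis) and the IAO charges, at B3LYP-D3(BJ)/def2-SVP on the set's geometries.

The optimised saddle point has C9-C6 at 2.41 Å and H8-O4 at 1.07 Å and C9-C3 at 2.20 Å and O8-H8 at 1.37 Å at the transition state. For the forming carbon-carbon contact, the forecast of 2.30 Å for C9-C6 came out 0.11 Å too short, which counts as a hit. The forecast of 2.12 Å for C9-C3 came out 0.08 Å too short, which counts as a hit. How far has each bond come? On the carbon transfer, C9-C6 has made 34% of its change in bond order, and C9-C3 has made 53% of its change in bond order. Concerning these two bonds, the blind forecast that C9-C3 would be further along than C9-C6 at the transition state has the numbers leaning in its favour: they put C9-C3 ahead, though not by enough on every measure for a firm call. On the hydrogen transfer, H8-O4 has made 67% of its change in bond order at the transition state, and O8-H8 has made 68% of its change in bond order. O8-H8 and H8-O4 are about equally far along at the transition state. At the transition state, H8-O4 is further along than C9-C6. As for the position of the whole, the saddle point is central.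

Now the energies. The calculation finds a barrier of 70.6 kcal/mol above the separate reactants. On this height, the blind forecast of 48.0 kcal/mol for the barrier came out 22.6 kcal/mol too low. The comparison of the two sides gives a reaction energy that comes to 5.0 kcal/mol. The back reaction faces a reverse barrier of 65.7 kcal/mol above the separate products.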